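`CC(=O)O[C:5](=[CH2:4])[CH-:8][N+:3]#[C:2]C`

Looking at the drawing, a methyl group sits on C2 and an acetoxy group on C5, and C5 is the carbon next to the methylene end C4: `CC(=O)O[C:5](=[CH2:4])[CH-:8][N+:3]#[C:2]C>>CC(=O)O[C:5]1=[CH:8][N:3]=[C:2](C)[CH2:4]1`. The step drawn here, read from left to right, is a 1,5-electrocyclisation of a C-vinyl nitrile ylide. On the reactant side the molecule is an open chain. C2 is triple-bonded to N3, which carries a formal plus charge. N3 is bonded to C8, a carbon with one hydrogen and a formal minus charge. C8 is bonded to C5, and C5 is double-bonded to C4, which carries two hydrogens. The acetoxy group is tied to C5 through its single-bonded oxygen. The product side is a neutral five-membered ring of four carbons and one nitrogen. One new bond appears, C2-C4, joining the carbon with the methyl group to the methylene end and closing that ring. No bond is gone outright as drawn. C5-C4 drops to a single bond, and C8-C5 rises to a double bond inside the ring. C2-N3, a triple bond on the reactant side, is a double bond on the product side. Reaction energies are differences between the reactant and the product, each at its lowest located minimum; the geometries come from B3LYP-D3(BJ)/def2-SVP and stay the same at both levels; the energies are electronic, in the gas phase. For this step the calculation gives a reaction energy of -40.5 kcal/mol at B3LYP-D3(BJ)/def2-SVP and of -38.6 kcal/mol at B3LYP-D3(BJ)/def2-TZVP; the shift is +1.9 kcal/mol. In this class, with 99 steps counted, the shift has its median at +1.2 kcal/mol; +0.6 kcal/mol to +1.9 kcal/mol holds eight of ten; this step, one of those counted, lies at the upper end of that span. With a further step of this class in hand, its reaction energy at B3LYP-D3(BJ)/def2-SVP plus 1.2 kcal/mol stands for the one at B3LYP-D3(BJ)/def2-TZVP, usually to within 0.7 kcal/mol (how far the span above reaches from its median); that margin is on the change of level alone. This step by the rule: -40.5 kcal/mol plus 1.2 kcal/mol comes to -39.3 kcal/mol, against -38.6 kcal/mol at B3LYP-D3(BJ)/def2-TZVP; the difference, 0.7 kcal/mol, is inside the margin.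

How often such an estimate holds was counted on some computed cases of the class; for further cases it may hold less often.

This step's reaction energy is better taken from ωB97M-V/def2-TZVP, which on the same geometries gives -48.1 kcal/mol.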